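The step as drawn is `C(CCC[C@@H](C)/C(=C1\C(=O)[C@H](N(C)C1=O)[C@@H](C)[OH:7])O)CC.c1c(cc[n+:6](c1)[C:8](C)=O)N(C)C.C(=O)([O-:5])C(C)C>>C(CCC)CC[C@@H](C)/C(=C1/C(N(C)[C@@H](C1=O)[C@@H](C)[O:7][C:8](=O)C)=O)O.CC(C([OH:5])=O)C.c1cc(N(C)C)cc[n:6]1`. On the left stand three species. The substrate has a five-membered ring bearing a carbon with a methyl group and the hydroxyl group O7-H7. In the acetyl dimethylaminopyridinium, the acetyl carbon C8 is bonded to the ring nitrogen N6, and this species bears a positive formal charge. The isobutyrate bears a negative formal charge and offers its oxygen O5. On the right, O7 carries the acetyl group, the former H7 is bonded to O5 in the neutral acid, and N6 belongs to a neutral pyridine ring. O7-C8 and H7-O5 form; C8-N6 and O7-H7 break. The step is an acyl transfer from an acyl pyridinium ion to an alcohol, with a carboxylate taking the proton.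

The forecaster had the structures, the bonds that change, the method and what was asked, and no number. The forecaster pictured a tight ion pair among the partners, and it expected that stabilisation to be partly reorganised at the saddle point. The forecaster reasoned that the acetyl pyridinium would be a very strong electrophile, and it assumed that the nearby carboxylate could pull the proton without charge separation. The forecaster judged that the methyl group and the ring beside the alcohol would add a small cost. It reasoned that the dimethylamino group should strengthen the carbon-nitrogen bond, and it concluded that the barrier should not vanish. The forecaster reasoned that the carbon-nitrogen bond would be long and weak in the acylpyridinium, and it expected a substantial stretch at the transition state as the acetyl carbon pyramidalised. The forecaster argued that a powerful alkoxide-like donor and an exothermic step would give a well-formed carbon-oxygen bond (a mistaken argument, since by Hammond's postulate an exothermic step favours an early transition state), and it pictured a roughly balanced, tetrahedral-like structure.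

Both energies and geometries rest on OrbMol v2, which is a neural network potential. The potential was built to copy ωB97M-V/def2-TZVPD. Every electronic energy carries a correction from a small network trained on related steps at the potential's target DFT level. The zero is the minimum on the reactant side, with gas-phase electronic energy; at the start of the path the molecules form a single complex. The step carries a reaction energy of -14.2 kcal/mol from the first minimum to the last, with the products still together as one complex. For the climb to the transition state, the computation yields an activation barrier of 11.9 kcal/mol, and the blind forecast of 12.0 kcal/mol for the barrier was 0.1 kcal/mol too high. A single arrangement and conformer of the partners was followed, and a lower one is not ruled out.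

The bond orders are of Wiberg's kind, by GFN2-xTB. The new bond to the acetyl carbon comes into view in the optimised structure, which shows O7-C8 measuring 2.02 Å in the transition structure. The guess of 1.75 Å for O7-C8 came out 0.27 Å too short. The same bond appears in the ester as O7-C8 measuring 1.37 Å at the end of the path. Its strength in the saddle structure is given by an O7-C8 bond order of 0.27 in the transition state.

The proton is shared between two bonds. The substrate's hydroxyl group has O7-H7 of length 0.99 Å at the reactant end of the path, and the computed saddle structure has an O7-H7 length of 1.21 Å at the transition state. For the partner bond the calculation returns an H7-O5 separation of 1.20 Å at the transition state, beside H7-O5 measuring 0.98 Å at the path's product end. The two bonds to H7 carry an O7-H7 bond order of 0.38 at the saddle point and an H7-O5 bond order of 0.44.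

The remaining bond joins C8 to N6. The acetyl pyridinium has C8-N6 at 1.47 Å at the path's reactant end. The saddle structure combines a C8-N6 bond order of 0.82 at the saddle with C8-N6 measuring 1.53 Å in the transition structure. The forecast of 1.80 Å for C8-N6 was 0.27 Å too long. The electronic energies include no zero-point energy, while a hydrogen moves in this step. At the end of this path the pyridine has left the carbon; a shallow tetrahedral adduct on the way is not ruled out at the reference level.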